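Given `C=[C:7]=[C:5](C)/[CH:8]=[N:1]\N` and `[H]/[N:1]=[CH:8]\[C:5](C)=[C:7]=C`, which differ in the group on N1, what does that group do to the barrier of their closure to a four-membered ring?

In the amino member N1 carries an amino group, and in the hydrogen member it carries a hydrogen. N1 is joined to C8 by a double bond, and C8 bears a hydrogen. C5 bears a methyl group in both molecules, and C7 is the middle carbon of the allene unit, with a methylene end. The reaction as drawn for the amino member is `C=[C:7]=[C:5](C)/[CH:8]=[N:1]\N>>C=[C:7]1[N:1](N)[CH:8]=[C:5]1C`, and for the hydrogen member it is `[H]/[N:1]=[CH:8]\[C:5](C)=[C:7]=C>>C=[C:7]1[NH:1][CH:8]=[C:5]1C`. Both products, `C=[C:7]1[C:5](C)=[CH:8][N:1]1N` and `C=[C:7]1[NH:1][CH:8]=[C:5]1C`, keep the methylene end on C7 and the methyl group on C5, and N1 keeps its group. The closure changes the order of several bonds, and by bond order is meant the Wiberg bond order in the IAO basis, at B3LYP-D3(BJ)/def2-SVP. N1-C7 forms, C5-C7 drops to a single bond, C5-C8 rises to a double bond and C8-N1 drops to a single bond. The changed group sits directly on N1, an atom that gains a bond.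

The forecaster reasoned that the amino lone pair would push density into the carbon-nitrogen double bond. It expected N1 to become more willing to reach toward C7. The forecaster argued that a donor there should stabilize the transition state more than the open reactant. The forecaster expected the amino member to have the lower barrier. The forecaster judged that the gap should stay limited since the donor would stand one atom from the forming bond and part of its effect would be spent on the open reactant.

Energies are given in electronic energy at ωB97M-V/def2-TZVP//B3LYP-D3(BJ)/def2-SVP in the gas phase, unless something else is named, and a barrier is counted from the minimum at the reactant end of the path. The blind forecast that the amino member would have the lower barrier does not hold: the barrier in electronic energy above the minimum at the reactant end of the path at ωB97M-V/def2-TZVP//B3LYP-D3(BJ)/def2-SVP in the gas phase for the hydrogen member, 46.7 kcal/mol, is lower than that for the amino member, 62.1 kcal/mol. On the size of the gap, the blind forecast of 2.0 kcal/mol for the gap by which the amino member would lie below the other, both barriers taken in electronic energy above the minimum at the reactant end of the path at ωB97M-V/def2-TZVP//B3LYP-D3(BJ)/def2-SVP in the gas phase, came out 17.4 kcal/mol too large. Between the two members, the barrier in electronic energy above the minimum at the reactant end of the path at ωB97M-V/def2-TZVP//B3LYP-D3(BJ)/def2-SVP in the gas phase of the amino member lies 15.4 kcal/mol above that of the hydrogen member. The amino member has a 60.8 kcal/mol barrier in electronic energy above the minimum at the reactant end of the path at B3LYP-D3(BJ)/def2-SVP in the gas phase for the amino member. The hydrogen member shows a 46.5 kcal/mol barrier in electronic energy above the minimum at the reactant end of the path at B3LYP-D3(BJ)/def2-SVP in the gas phase for the hydrogen member.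

Now each transition state, taken at the atom where the group was changed. In both members the reacting atoms form a ring of four atoms. The bond to ask about next is N1-C7, the new bond on that atom. N1-C7 at the transition state of the amino member, 2.15 Å, is longer than that bond at the transition state of the hydrogen member, 2.06 Å. For the place of the saddle point on the path, the transition state is central in both members. At the product end of the path, the reaction energy in electronic energy between the minima at the two ends of the path at ωB97M-V/def2-TZVP//B3LYP-D3(BJ)/def2-SVP in the gas phase for the amino member, 8.1 kcal/mol, is higher than that for the hydrogen member, 4.1 kcal/mol.

Does the N1-C7 distance at the transition state go along with the barrier here?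

In this pair the lower barrier in electronic energy above the minimum at the reactant end of the path at ωB97M-V/def2-TZVP//B3LYP-D3(BJ)/def2-SVP in the gas phase goes with the shorter N1-C7 distance at the transition state.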